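`C/[N+:5]([CH2-:9])=[CH:2]\C#N.C[C:4]#[C:3]C=O`

Two carbon-carbon bonds have to be made: C2-C4 forms and C9-C3 forms. No bond of the drawn structures is broken outright. The whole change is written as `C/[N+:5]([CH2-:9])=[CH:2]\C#N.C[C:4]#[C:3]C=O>>C[N:5]1[CH2:9][C:3](C=O)=[C:4](C)[C@H:2]1C#N`.

The one partner, `C/[N+:5]([CH2-:9])=[CH:2]\C#N`, holds a positively charged nitrogen, N5, between two carbon atoms. C9 is a methylene end that carries the formal negative charge. C2 is drawn with a double bond to N5 and bears the cyano group. N5 also carries a methyl group. The other partner, `C[C:4]#[C:3]C=O`, is an alkyne. Its carbon C4 bears a methyl group and its carbon C3 bears the aldehyde group.

In the product `C[N:5]1[CH2:9][C:3](C=O)=[C:4](C)[C@H:2]1C#N` the atoms N5, C9, C3, C4 and C2 are joined in a ring, so the ring as drawn has five members. C4-C3 drops to a double bond. The formal charges of the starting ylide are gone, and N5 is drawn with three single bonds. The cyano group stays on C2, the aldehyde group on C3 and the methyl group on C4.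

The drawn structures leave several things open. Does the ring close in one stage or in several? Where on the path does the transition state lie? How high is the climb to it? How long are the two new bonds there, and what bond orders do they have?

To follow the bonds a measure is needed: the bond orders are of Wiberg's kind, in the IAO basis. The energies need a convention as well: barriers are counted from the complex of the two partners; unless something else is named they are given in electronic energy, in the gas phase, at B3LYP-D3(BJ)/def2-SVP.

On the shape of the path, the path has a single stage. There is then one saddle point to locate, and the transition state lies at 35% of the stretch of the path in which the bonds change. The things to look at in the molecule there are the two distances between the partners, from C2 to C4 and from C9 to C3, each with its bond order. In the calculation, at 35% of the stretch of the path in which the bonds change the electronic energy at B3LYP-D3(BJ)/def2-SVP in the gas phase is 7.0 kcal/mol above the complex of the two partners, with C2-C4 at 2.27 Å (bond order 0.29), C9-C3 at 2.50 Å (0.19). As to its position, judged by how far the bond changes have come, the transition state is early.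

The height of the saddle point is the barrier of the reaction. The optimised structures yield a barrier in electronic energy above the complex of the two partners at B3LYP-D3(BJ)/def2-SVP in the gas phase that comes to 7.0 kcal/mol. Single-point energies on the same geometries lead to a barrier in electronic energy above the complex of the two partners at ωB97M-V/def2-TZVP//B3LYP-D3(BJ)/def2-SVP in the gas phase that comes to 6.4 kcal/mol.

How far along the path does each new bond reach the midpoint of its change? For the bond at the cyano-bearing carbon, C2-C4 is half changed at 49% of the stretch of the path in which the bonds change. For the bond at the methylene end, C9-C3 is half changed at 62% of that stretch.

Beyond both of these marks the ring is closing, and the same two contacts remain the thing to watch, now beside the energy counted from the complex. On the product side of the saddle point, at 73% of the stretch of the path in which the bonds change the electronic energy at B3LYP-D3(BJ)/def2-SVP in the gas phase is 13.7 kcal/mol below the complex of the two partners, with C2-C4 at 1.74 Å (bond order 0.81), C9-C3 at 2.01 Å (0.64).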